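On seeing the two structures the forecaster thought of high reactivity at once. The step as drawn is `CC[C:6]#[N+:4][CH2-:3].C[C:5]#[C:7]c1cccc(F)c1>>CC[C:6]1=[N:4][CH2:3][C:7](c2cccc(F)c2)=[C:5]1C`. The step drawn here, read from left to right, is a 1,3-dipolar cycloaddition of a nitrile ylide to an alkyne. Partner A is `[CH2-:3][N+:4]#[C:6]CC`, which bears C3, N4 and C6, and partner B is `C[C:5]#[C:7]c1cccc(F)c1`, which bears C5 and C7. In partner A, C3 is a methylene end with a formal negative charge, N4 carries a formal positive charge, and C6 carries an ethyl group. In partner B, C5 carries a methyl group and C7 a phenyl ring with fluorine in the meta position. Two bonds form in the step, C6-C5 and C3-C7, and none breaks. The product holds a five-membered ring with one nitrogen atom.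

The forecaster reasoned that the dipole was nearly linear and that it would need little reorganization to reach the saddle point. It reasoned that high-lying electron density on the methylene end would make the dipole reactive. The aryl group on C7 should lower the empty orbital of the alkyne, and the methyl group on C5 should deactivate the alkyne slightly. The meta fluorine should nudge the climb down a little. The forecaster judged the barrier from these effects together.

The forecaster argued that C3 would attack C7 because C3 was the most electron-rich site of the dipole. It reasoned that the aryl group would stabilize the electron density shifted onto the alkyne. C3-C7 should therefore be the shorter forming bond at the saddle point, and C6-C5 should be the longer. The forecaster concluded that the long forming bonds and the exothermic ring closure should place the transition state early.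

The calculation's account begins with the energies. Unless the sentence names something else, read every energy as electronic energy at ωB97M-V/def2-TZVP on geometries from B3LYP-D3(BJ)/def2-SVP in the gas phase and every barrier as measured from the separated molecules. Across the whole step the calculation has a -95.1 kcal/mol reaction energy at ωB97M-V/def2-TZVP//B3LYP-D3(BJ)/def2-SVP in the gas phase, in electronic energy, between the separate, relaxed molecules of the two sides. The saddle point between the two ends carries a single imaginary frequency of 294i cm-1, and the path runs in one stage. The height of that saddle point comes next. Keeping the structures of the saddle point and of the minima on both sides as B3LYP-D3(BJ)/def2-SVP gave them, the barrier in electronic energy above the separated molecules in the gas phase is 5.8 kcal/mol at B3LYP-D3(BJ)/def2-SVP, 4.5 kcal/mol at B3LYP-D3(BJ)/6-31G(d), 6.9 kcal/mol at M06-2X/6-31G(d), 9.4 kcal/mol at M06-2X/def2-TZVP and 8.8 kcal/mol at ωB97M-V/def2-TZVP. The blind forecast of 8.5 kcal/mol for the barrier in electronic energy above the separated molecules at ωB97M-V/def2-TZVP//B3LYP-D3(BJ)/def2-SVP in the gas phase was 0.3 kcal/mol too low, which counts as a hit.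

The cost of the climb and what pays it back appear in the parts of the barrier: the 9.1 kcal/mol of electronic energy to distort partner A, the 7.7 kcal/mol of electronic energy to distort partner B and the electronic interaction energy of -11.0 kcal/mol between them add up to the barrier of 5.8 kcal/mol in electronic energy above the separated molecules at B3LYP-D3(BJ)/def2-SVP in the gas phase. Turning to the separated partners and their frontier orbitals, the gap from the HOMO of partner B to the LUMO of partner A at B3LYP-D3(BJ)/def2-SVP, 6.3 eV, is larger than the gap from the HOMO of partner A to the LUMO of partner B at B3LYP-D3(BJ)/def2-SVP, 4.2 eV.

The geometry of the saddle point is the next question. The optimised structure has a C6-C5 distance of 2.35 Å at the transition state. The forecast of 2.55 Å for C6-C5 was 0.20 Å too long. The bond at the other end of the dipole stands at a C3-C7 distance of 2.61 Å. The forecast of 2.25 Å for C3-C7 was 0.36 Å too short. At its close the path reaches a C6-C5 distance of 1.48 Å at the product end of the path and a C3-C7 distance of 1.51 Å.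

There remains the question of how far the bonds have come at the saddle point. Bond orders are Wiberg bond orders in the IAO basis and charges are IAO charges, at B3LYP-D3(BJ)/def2-SVP. The forming bonds show a bond order of 0.23 for C6-C5 at the transition state and a bond order of 0.16 for C3-C7. Within the partners, the calculation has a bond order of 2.51 for C5-C7 and a bond order of 1.49 for C3-N4. C6-C5 has covered 22% of the way to its product bond order, and C3-C7 has covered 16% of the way to its product bond order. On average the two forming bonds stand at 19% of their change in bond order. The blind forecast that the transition state would be early holds: the saddle point is early.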